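What does the barrier of this step come to, and how does the quoted number change with the level and the medium?

The step as drawn is `ClC(Cl)(Cl)[C:9]([O:3][C@H:6](c1cccnc1)[CH:8]=[CH2:2])=[NH:1]>>ClC(Cl)(Cl)[C:9](=[O:3])[NH:1][CH2:2]/[CH:8]=[CH:6]/c1cccnc1`, and its left side shows which groups sit at the reacting atoms. C9 carries a trichloromethyl group, a double bond to N1 and a single bond to O3. O3 links C9 to C6, and C6 carries a pyridine ring and C8. C8 stands in a double bond to C2, a terminal methylene end.

As drawn, from left to right, this step is a [3,3]-sigmatropic rearrangement of an allylic imidate to an amide (the Overman type).

Comparing the two sides, N1-C2 forms and O3-C6 breaks. C9-O3 rises to a double bond and N1-C9 drops to a single bond. C6-C8 rises to a double bond and C8-C2 drops to a single bond. At the transition state the reacting atoms form a ring of six atoms, in the shape of a chair.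

The forecaster reasoned that this would be a neutral, concerted shift. It reasoned that the pyridine ring on C6 would spread positive character as O3-C6 loosened. That should bring the barrier down relative to an alkyl-substituted case. The forecaster expected a firmly downhill reaction. It argued that the swap of an imidate for a much more stable amide should dominate the energy. It thought that conjugation with the pyridine ring and a trans alkene in place of a terminal one should push the same way.

How high is the saddle point? Any answer needs a convention: barriers are counted from the reactant at its lowest located minimum; unless something else is named they are given in electronic energy, in the gas phase, at ωB97M-V/def2-TZVP//B3LYP-D3(BJ)/def2-SVP. The calculation finds a barrier in electronic energy above the reactant at its lowest located minimum at ωB97M-V/def2-TZVP//B3LYP-D3(BJ)/def2-SVP in the gas phase that comes to 33.0 kcal/mol. The blind forecast of 27.0 kcal/mol for the barrier in electronic energy above the reactant at its lowest located minimum at ωB97M-V/def2-TZVP//B3LYP-D3(BJ)/def2-SVP in the gas phase lies 6.0 kcal/mol under the calculated value.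

What happens to that number when only the level is changed? The barrier in electronic energy above the reactant at its lowest located minimum in the gas phase, always with the saddle point and the minima on both sides as optimised at B3LYP-D3(BJ)/def2-SVP, comes to 25.7 kcal/mol at B3LYP-D3(BJ)/def2-SVP, 34.0 kcal/mol at M06-2X/6-311+G(d,p), 35.0 kcal/mol at M06-2X/6-31G(d), 31.7 kcal/mol at ωB97X-D/6-311+G(d,p) and 33.0 kcal/mol at ωB97M-V/def2-TZVP. Each of these can be set against the level that supplied the geometries. In one comparison, going from B3LYP-D3(BJ)/def2-SVP to M06-2X/6-311+G(d,p)//B3LYP-D3(BJ)/def2-SVP, in electronic energy in the gas phase, raises the barrier, counted from the reactant at its lowest located minimum, by 8.3 kcal/mol. In a second, going from B3LYP-D3(BJ)/def2-SVP to M06-2X/6-31G(d)//B3LYP-D3(BJ)/def2-SVP, in electronic energy in the gas phase, raises the barrier, counted from the reactant at its lowest located minimum, by 9.3 kcal/mol. In a third, going from B3LYP-D3(BJ)/def2-SVP to ωB97X-D/6-311+G(d,p)//B3LYP-D3(BJ)/def2-SVP, in electronic energy in the gas phase, raises the barrier, counted from the reactant at its lowest located minimum, by 6.0 kcal/mol.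

Solvent comes last, with two models for each of two solvents. For one solvent, going from the gas phase to a conductor-like polarizable continuum model of acetonitrile at B3LYP-D3(BJ)/def2-SVP, in electronic energy, lowers the barrier, counted from the reactant at its lowest located minimum, by 2.9 kcal/mol. With a second model of that solvent, going from the gas phase to the SMD (solvation model based on density) continuum model of acetonitrile at B3LYP-D3(BJ)/def2-SVP, in electronic energy, lowers the barrier, counted from the reactant at its lowest located minimum, by 3.2 kcal/mol. For the other solvent, going from the gas phase to a conductor-like polarizable continuum model of toluene at B3LYP-D3(BJ)/def2-SVP, in electronic energy, lowers the barrier, counted from the reactant at its lowest located minimum, by 1.5 kcal/mol. With that solvent's second model, going from the gas phase to the SMD (solvation model based on density) continuum model of toluene at B3LYP-D3(BJ)/def2-SVP, in electronic energy, lowers the barrier, counted from the reactant at its lowest located minimum, by 1.7 kcal/mol.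

Where does the step lead? The step ends with a reaction energy in electronic energy between the minima at the two ends of the path at ωB97M-V/def2-TZVP//B3LYP-D3(BJ)/def2-SVP in the gas phase that comes to -19.9 kcal/mol. The same ends give a reaction energy in electronic energy between the minima at the two ends of the path at B3LYP-D3(BJ)/def2-SVP in the gas phase that comes to -24.5 kcal/mol. The separated sides give a reaction energy in electronic energy between the separate, relaxed molecules of the two sides at ωB97M-V/def2-TZVP//B3LYP-D3(BJ)/def2-SVP in the gas phase that comes to -19.3 kcal/mol. The blind forecast of -20.0 kcal/mol for the reaction energy in electronic energy between the separate, relaxed molecules of the two sides at ωB97M-V/def2-TZVP//B3LYP-D3(BJ)/def2-SVP in the gas phase lies 0.7 kcal/mol under the calculated value and counts as a hit.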